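Bonds to make and break, read off the labels in `Fc1c(F)c(F)c(-c2cn[c:4]([N:1]=[N+:3]=[N-:9])[n:5]c2)c(F)c1F>>Fc1c(F)c(F)c(-c2cn[c:4]3[n:1][n:3][n:9][n:5]3c2)c(F)c1F`.

The step drawn here, read from left to right, is an azide-tetrazole ring closure.

One bond to make, N5-N9, and none drawn as breaking. The reactant is a pyrimidine: a six-membered ring with two ring nitrogens, N5 and an unlabelled one, and C4 sits between them. C4 carries the azide chain through N1. The chain runs N1, N3, N9, with the formal plus charge on N3 and the formal minus charge on the terminal N9, which is bonded to N3 alone. N5 has no substituent in the reactant: its two ring neighbours are C4 and a ring carbon bearing hydrogen. The ring carbon para to C4 bears a pentafluorophenyl group.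

The new bond joins the terminal N9 to N5. That closes a five-membered ring made of C4, N1, N3, N9 and N5, the tetrazole ring of the product. C4 and N5 belong to both rings of this fused bicycle, and N5 now has three ring neighbours: C4, N9 and the same ring carbon. The product is drawn with no formal charges. C4-N1, drawn single in the reactant, gains double-bond character. N3-N9 is drawn double in the azide chain and as a ring bond of the tetrazole in the product.

Every barrier is taken from the reactant at its lowest located minimum; the level is B3LYP-D3(BJ)/def2-SVP throughout, and the kind of energy is electronic; the structures are the gas-phase ones throughout, and a solvent model is laid on them in single-point calculations.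

This step's barrier stands at 25.2 kcal/mol in the gas phase and at 23.2 kcal/mol in a conductor-like polarizable continuum model of acetonitrile, a shift of -2.0 kcal/mol with the change of medium.

With 414 steps of this class counted, the barrier shifts by a median of -1.2 kcal/mol, in eight of ten steps by -1.8 kcal/mol to -0.5 kcal/mol; this step is one of the counted; it lies below that span.

Where a further step of this class comes in, the estimate of the barrier in the conductor-like model of acetonitrile is the value in the gas phase less 1.2 kcal/mol, the margin being 0.7 kcal/mol, the farthest that the span runs from its median; the margin is on the shift alone, not on how true the continuum model is; the margin of this class is larger than half of its median shift (0.7 kcal/mol against 1.2 kcal/mol): in eight of ten counted steps the barrier shifts the same way, by -1.8 kcal/mol at one end and -0.5 kcal/mol at the other.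

For the step at hand, 25.2 kcal/mol less 1.2 kcal/mol gives 24.0 kcal/mol, while the conductor-like model of acetonitrile gives 23.2 kcal/mol; the two lie 0.8 kcal/mol apart, outside the margin; with nothing taken off the gap would be 2.0 kcal/mol.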